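Put yourself in the forecaster's seat. You have the structures, the bonds that change, the level and the medium, and you have no number of the calculation. Here is what you are looking at: `COC(=O)[N-:6]/[N+:3](C)=[N:2]/C.C[C:8]#[C:9]C(F)(F)F>>COC(=O)[N:6]1[N:3](C)[N:2](C)[C:8](C)=[C:9]1C(F)(F)F`. As drawn, from left to right, this step is a 1,3-dipolar cycloaddition of an azimine to an alkyne. Partner A is `C/[N:2]=[N+:3](\C)[N-:6]C(=O)OC`, which bears N2, N3 and N6, and partner B is `C[C:8]#[C:9]C(F)(F)F`, which bears C8 and C9.

What can you read off the drawing? N6 carries the ester group, while N2 and N3 each carry a methyl group. On the triple bond, C8 carries a methyl group and C9 the trifluoromethyl group. N3 bears the formal positive charge and N6 the formal negative charge. Two bonds form, N2-C8 and N6-C9, and a ring of five atoms closes. The triple bond C8-C9 ends up as the ring double bond, and N2-N3 drops to a single bond.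

How would you reason from there? The forecaster reasoned that the ester group would pull density away from N6. It thought that N2 would be the readier end of the dipole. The forecaster argued that the trifluoromethyl group would polarize the triple bond and make C8 the carbon most willing to accept electrons. From this one would expect N2-C8 to be shorter than N6-C9 at the transition state. The forecaster assumed that the ester and trifluoromethyl groups meeting at N6-C9 would hold that bond back further.

And the height of the barrier? The forecaster argued that a reactive dipole and an activated alkyne should help the reaction along. It reasoned that the substituents on both partners would exact a price in return. The forecaster judged the barrier by weighing these two considerations. It concluded that the transition state would be central.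

Now leave the forecast and open the calculation. What does the path look like? The path has a single stage, and its saddle point has a single imaginary frequency of 287i cm-1.

How long are the forming bonds there? For the bond to N2, the optimised structure has N2-C8 measuring 2.17 Å at the transition state. The forecast of 2.05 Å for N2-C8 came out 0.12 Å too short, which counts as a hit. For the bond to N6, you find N6-C9 measuring 2.15 Å. The forecast of 2.30 Å for N6-C9 came out 0.15 Å too long, which counts as a hit. For scale, the path ends with N2-C8 measuring 1.41 Å at the product end of the path and N6-C9 measuring 1.43 Å.

How far have the bonds come? The bond orders are of Wiberg's kind, in the IAO basis and the charges are IAO charges, at B3LYP-D3(BJ)/def2-SVP. In the new ring you see N2-C8 with a bond order of 0.33 at the transition state and N6-C9 with a bond order of 0.30. The old bonds of the two partners stand at C8-C9 with a bond order of 2.39, N2-N3 with a bond order of 1.37 and N3-N6 with a bond order of 1.25. The two forming bonds have made 30% of their change in bond order on average. N6-C9 and N2-C8 are about equally far along at the transition state. The blind forecast that the transition state would be central does not hold: the transition state is early.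

Which way does charge move? Partner A has given up 0.06 e of charge at the transition state, and partner B has taken up 0.06 e of charge at the transition state. And the frontier orbitals of the two partners? The gap from the HOMO of partner A to the LUMO of partner B at B3LYP-D3(BJ)/def2-SVP, 6.6 eV, is larger than the gap from the HOMO of partner B to the LUMO of partner A at B3LYP-D3(BJ)/def2-SVP, 6.2 eV.

Now you need energies. Energies are given in free energy (low modes after Grimme, 1 M) at M06-2X/def2-TZVP//B3LYP-D3(BJ)/def2-SVP in the gas phase, unless something else is named, and a barrier is counted from the complex of the two partners. What does it cost to bend the two partners into shape? The electronic distortion energy of partner B at B3LYP-D3(BJ)/def2-SVP in the gas phase, 14.8 kcal/mol, is larger than that of partner A, 7.1 kcal/mol. Then comes the attraction between them, and the balance is this: the 7.1 kcal/mol of electronic energy to distort partner A, the 14.8 kcal/mol of electronic energy to distort partner B and the electronic interaction energy of -15.4 kcal/mol between them add up to the barrier of 6.5 kcal/mol in electronic energy above the separated molecules at B3LYP-D3(BJ)/def2-SVP in the gas phase.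

Where does the path finish? The step as a whole has a reaction energy in free energy (low modes after Grimme, 1 M) between the minima at the two ends of the path at M06-2X/def2-TZVP//B3LYP-D3(BJ)/def2-SVP in the gas phase that comes to -49.0 kcal/mol. Finally you reach the climb itself, a 23.8 kcal/mol barrier in free energy (low modes after Grimme, 1 M) above the complex of the two partners at M06-2X/def2-TZVP//B3LYP-D3(BJ)/def2-SVP in the gas phase. The blind forecast of 22.0 kcal/mol for the barrier in free energy (low modes after Grimme, 1 M) above the complex of the two partners at M06-2X/def2-TZVP//B3LYP-D3(BJ)/def2-SVP in the gas phase came out 1.8 kcal/mol too low, which counts as a hit.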